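What sits on or next to the reacting atoms in `C[C:8](=[O:5])[CH:7]=[C:1]=[O:9].FC(F)(F)[C:4]#[CH:6]>>C[c:8]1[o:5][cH:6][c:4](C(F)(F)F)[c:1](=[O:9])[cH:7]1`? C8 bears the methyl group and the carbonyl oxygen O5, and C7 links C8 to C1, the central carbon of the ketene, which carries O9. In the alkyne, C4 bears the trifluoromethyl group and C6 a single hydrogen. The drawing demands two new bonds, O5-C6 and C1-C4. As drawn, from left to right, this step is a [4+2] cycloaddition of an alpha-oxoketene with an alkyne to a 4H-pyran-4-one.

From these structures alone, what should the barrier look like? The forecaster reasoned that C1 would be strongly electrophilic and that the alkyne would act as the nucleophile. It reasoned that the trifluoromethyl group would weaken that role. The forecaster judged that the partner holding O5 would be electron-poor too and that the pairing would be poorly matched. It thought that an alkyne would be a poorer partner than an alkene. The forecaster concluded that these points would raise the barrier. And what of the energy released? The forecaster expected a negative reaction energy because the cumulated ketene double bond and the triple bond would be consumed and two sigma bonds would be made. It expected the flat, delocalised ring of the product to add to that.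

Any figure needs a convention: barriers are counted from the separated molecules; unless something else is named they are given in electronic energy, in the gas phase, at ωB97M-V/def2-TZVP//B3LYP-D3(BJ)/def2-SVP. How high, then, is the saddle point? The calculation gives a 21.4 kcal/mol barrier in electronic energy above the separated molecules at ωB97M-V/def2-TZVP//B3LYP-D3(BJ)/def2-SVP in the gas phase. The blind forecast of 28.0 kcal/mol for the barrier in electronic energy above the separated molecules at ωB97M-V/def2-TZVP//B3LYP-D3(BJ)/def2-SVP in the gas phase was 6.6 kcal/mol too high.

Is a bare electronic figure the whole story? Zero-point energy is the vibrational energy that a molecule keeps even at absolute zero. With that term included, the saddle point stands at a 22.3 kcal/mol barrier in electronic energy with zero-point energy above the separated molecules at ωB97M-V/def2-TZVP//B3LYP-D3(BJ)/def2-SVP in the gas phase. The enthalpy version is a 22.0 kcal/mol barrier in enthalpy above the separated molecules at ωB97M-V/def2-TZVP//B3LYP-D3(BJ)/def2-SVP in the gas phase. Free energy brings a 33.8 kcal/mol barrier in free energy (harmonic, 1 atm) above the separated molecules at ωB97M-V/def2-TZVP//B3LYP-D3(BJ)/def2-SVP in the gas phase. A change of standard state gives a 31.9 kcal/mol barrier in free energy (harmonic, 1 M) above the separated molecules at ωB97M-V/def2-TZVP//B3LYP-D3(BJ)/def2-SVP in the gas phase. Treating the low modes differently gives a 35.0 kcal/mol barrier in free energy (low modes after Grimme, 1 atm) above the separated molecules at ωB97M-V/def2-TZVP//B3LYP-D3(BJ)/def2-SVP in the gas phase, and the same change of standard state then gives a 33.1 kcal/mol barrier in free energy (low modes after Grimme, 1 M) above the separated molecules at ωB97M-V/def2-TZVP//B3LYP-D3(BJ)/def2-SVP in the gas phase.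

Does the answer depend on the method chosen? On the geometries optimised at B3LYP-D3(BJ)/def2-SVP, the saddle point's and those of the minima on both sides, the barrier in electronic energy above the separated molecules in the gas phase comes to 13.8 kcal/mol at B3LYP-D3(BJ)/def2-SVP, 18.5 kcal/mol at B3LYP/6-31G(d), 12.6 kcal/mol at B3LYP-D3(BJ)/6-31G(d), 22.7 kcal/mol at M06-2X/def2-TZVP and 21.4 kcal/mol at ωB97M-V/def2-TZVP. Each can be set against the geometry's own level: going from B3LYP-D3(BJ)/def2-SVP to B3LYP/6-31G(d)//B3LYP-D3(BJ)/def2-SVP, in electronic energy in the gas phase, raises the barrier, counted from the separated molecules, by 4.7 kcal/mol. Against that same reference, going from B3LYP-D3(BJ)/def2-SVP to B3LYP-D3(BJ)/6-31G(d)//B3LYP-D3(BJ)/def2-SVP, in electronic energy in the gas phase, lowers the barrier, counted from the separated molecules, by 1.2 kcal/mol, and going from B3LYP-D3(BJ)/def2-SVP to M06-2X/def2-TZVP//B3LYP-D3(BJ)/def2-SVP, in electronic energy in the gas phase, raises the barrier, counted from the separated molecules, by 8.9 kcal/mol.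

Is the gas phase itself a safe assumption? Going from the gas phase to a conductor-like polarizable continuum model of toluene at B3LYP-D3(BJ)/def2-SVP, in electronic energy, raises the barrier, counted from the separated molecules, by 1.5 kcal/mol, and going from the gas phase to the SMD (solvation model based on density) continuum model of toluene at B3LYP-D3(BJ)/def2-SVP, in electronic energy, raises the barrier, counted from the separated molecules, by 1.3 kcal/mol. Going from the gas phase to a conductor-like polarizable continuum model of acetonitrile at B3LYP-D3(BJ)/def2-SVP, in electronic energy, raises the barrier, counted from the separated molecules, by 2.7 kcal/mol, and going from the gas phase to the SMD (solvation model based on density) continuum model of acetonitrile at B3LYP-D3(BJ)/def2-SVP, in electronic energy, raises the barrier, counted from the separated molecules, by 2.0 kcal/mol.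

Where does the step lead? The path has a reaction energy in electronic energy between the minima at the two ends of the path at ωB97M-V/def2-TZVP//B3LYP-D3(BJ)/def2-SVP in the gas phase that comes to -57.1 kcal/mol. It also has a reaction energy in electronic energy between the minima at the two ends of the path at B3LYP-D3(BJ)/def2-SVP in the gas phase that comes to -62.1 kcal/mol. The two sides have a reaction energy in electronic energy between the separate, relaxed molecules of the two sides at ωB97M-V/def2-TZVP//B3LYP-D3(BJ)/def2-SVP in the gas phase that comes to -61.8 kcal/mol. The blind forecast of -56.0 kcal/mol for the reaction energy in electronic energy between the separate, relaxed molecules of the two sides at ωB97M-V/def2-TZVP//B3LYP-D3(BJ)/def2-SVP in the gas phase was 5.8 kcal/mol too high.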